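The bonds to be made and broken are read from the labelled structures, `CN(C)c1ccc([C:5]2=[CH:8][CH2:9][CH2:6]2)cc1>>CN(C)c1ccc([C:5]([CH:8]=[CH2:9])=[CH2:6])cc1`: C9-C6 breaks, and the other ring bonds, C9-C8, C5-C6 and C8-C5, change their order. The step drawn here, read from left to right, is an electrocyclic ring opening of a cyclobutene.

The reactant is a cyclobutene that carries an aryl group on one alkene carbon. Its ring has four carbon atoms. Read around the ring, they are C5, C8, C9 and C6, and C6 is bonded back to C5. C5 bears no hydrogen: its three neighbours are C8, C6 and a carbon of the aryl group. C8, the other alkene carbon, bears one hydrogen. C9 and C6 are methylene carbons with two hydrogens each, and the single bond C9-C6 joins them. The aryl group is a benzene ring with a dimethylamino group para to C5, and the nitrogen of that group bears two methyl groups.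

From left to right, C9-C6 breaks and the ring opens to a chain of the same four carbons. C8-C5 drops to a single bond. C9-C8 rises to a double bond, and C5-C6 rises to a double bond. The product is an open-chain diene whose new double bonds both end in a methylene carbon: C5 now bears the aryl group and the methylene carbon C6, and C8 links C5 to the methylene carbon C9. Every hydrogen stays on the carbon that carried it in the reactant, and the aryl group stays on C5.

Both barriers count from the reactant at its lowest located minimum, at B3LYP-D3(BJ)/def2-SVP in the gas phase, with geometries and harmonic frequencies of that level; in this class one molecule passes through the saddle point. The energy that vibrations keep at absolute zero, the zero-point energy, differs between starting point and saddle point: that difference is added. The barrier goes from 35.5 kcal/mol in electronic energy to 33.7 kcal/mol with zero-point energy: by -1.8 kcal/mol. Four in five of 208 counted reactions of the class show a correction from -2.1 kcal/mol to -1.6 kcal/mol, median -1.8 kcal/mol. What to try on a further reaction of the class: take off 1.8 kcal/mol, allow a margin of 0.3 kcal/mol; at least four cases in five stayed inside that. For this reaction the median correction gives 33.7 kcal/mol, the computed barrier 33.7 kcal/mol: a gap of 0.0 kcal/mol, inside the margin.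

How often such an estimate holds was counted on some computed cases of the class; for further cases it may hold less often.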